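`C=[C:5]=[CH:2]/[N:6]=[N:3]/N`

Look at the ring in which everything happens: at the saddle point the reacting atoms C5, C2, N6 and N3 form a ring of four atoms. You can find them in the labelled reactant, `C=[C:5]=[CH:2]/[N:6]=[N:3]/N`. C5 is the middle carbon of the cumulated carbon chain, doubly bonded to an unlabelled methylene end on one side and to C2 on the other. C2 is singly bonded to N6, N6 is doubly bonded to N3, and N3 carries the terminal amino group.

What must happen to reach `C=[C:5]1[N:3](N)[N:6]=[CH:2]1`? N3-C5 forms, and that closes the chain on itself. One bond alone will not do, so read the other three off the drawings. C2-C5 drops to a single bond. C2-N6 rises to a double bond. N3-N6 drops to a single bond. The methylene end keeps its double bond to C5 and stays outside the new ring, and the amino group stays on N3. The whole step reads `C=[C:5]=[CH:2]/[N:6]=[N:3]/N>>C=[C:5]1[N:3](N)[N:6]=[CH:2]1`.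

Now you need an energy, and an energy needs a convention. Here it is: energies are given in electronic energy at B3LYP-D3(BJ)/def2-SVP in the gas phase, unless something else is named, and a barrier is counted from the minimum at the reactant end of the path. The saddle point and the minima on both sides of it were optimised at that level, and every other level named below is a single point on those geometries.

How high is the climb at the geometry's own level, and where does the product minimum lie? The ring closure has a barrier of 29.2 kcal/mol in electronic energy above the minimum at the reactant end of the path at B3LYP-D3(BJ)/def2-SVP in the gas phase. Across the path you find a reaction energy of 8.2 kcal/mol in electronic energy between the minima at the two ends of the path at B3LYP-D3(BJ)/def2-SVP in the gas phase.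

What do the other levels make of the same geometries? Take them one name at a time. On those geometries the calculation yields a barrier of 29.8 kcal/mol in electronic energy above the minimum at the reactant end of the path at B3LYP/def2-SVP//B3LYP-D3(BJ)/def2-SVP in the gas phase. As for the shift, going from B3LYP-D3(BJ)/def2-SVP to B3LYP/def2-SVP//B3LYP-D3(BJ)/def2-SVP, in electronic energy in the gas phase, moves the barrier, counted from the minimum at the reactant end of the path, by 0.6 kcal/mol, which counts as about the same. For the two ends this level has a reaction energy of 9.1 kcal/mol in electronic energy between the minima at the two ends of the path at B3LYP/def2-SVP//B3LYP-D3(BJ)/def2-SVP in the gas phase.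

Next name. Here the closure comes with a barrier of 31.5 kcal/mol in electronic energy above the minimum at the reactant end of the path at M06-2X/def2-TZVP//B3LYP-D3(BJ)/def2-SVP in the gas phase. Set against the starting value, going from B3LYP-D3(BJ)/def2-SVP to M06-2X/def2-TZVP//B3LYP-D3(BJ)/def2-SVP, in electronic energy in the gas phase, raises the barrier, counted from the minimum at the reactant end of the path, by 2.3 kcal/mol. The two minima are separated by a reaction energy of 6.1 kcal/mol in electronic energy between the minima at the two ends of the path at M06-2X/def2-TZVP//B3LYP-D3(BJ)/def2-SVP in the gas phase.

And the remaining name? The computed result is a barrier of 30.2 kcal/mol in electronic energy above the minimum at the reactant end of the path at ωB97M-V/def2-TZVP//B3LYP-D3(BJ)/def2-SVP in the gas phase. Between the ends of the path it finds a reaction energy of 4.5 kcal/mol in electronic energy between the minima at the two ends of the path at ωB97M-V/def2-TZVP//B3LYP-D3(BJ)/def2-SVP in the gas phase. How does its barrier stand against the one you began with? Going from B3LYP-D3(BJ)/def2-SVP to ωB97M-V/def2-TZVP//B3LYP-D3(BJ)/def2-SVP, in electronic energy in the gas phase, moves the barrier, counted from the minimum at the reactant end of the path, by 1.0 kcal/mol, which counts as about the same.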